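`COC(=O)c1ccc([CH2:6][CH2:4][Se@:5](C)=[O:3])cc1`

Which bonds have to be made and broken, among the named atoms H6, O3, C6, C4 and Se5, in `COC(=O)c1ccc([CH2:6][CH2:4][Se@:5](C)=[O:3])cc1>>COC(=O)c1ccc([CH:6]=[CH2:4])cc1.C[Se:5][OH:3]`?

As drawn, from left to right, this step is a selenoxide syn elimination.

Which bonds are new on the product side, and which are gone? H6-O3 is new. H6-C6 breaks and C4-Se5 breaks. C6-C4, drawn single on the reactant side, rises to a double bond on the product side. The selenium-oxygen bond is drawn double on the reactant side and single on the product side.

Which atom changes its partner? H6 passes from C6 to O3.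

What is the molecule on the reactant side? In `COC(=O)c1ccc([CH2:6][CH2:4][Se@:5](C)=[O:3])cc1`, a benzene ring carries two groups para to each other: a methyl ester and a two-carbon chain that ends at selenium. C6 is the chain carbon joined to the ring, and it also carries H6, a second hydrogen and C4. C4 carries two hydrogens and Se5. Se5 is bonded to C4, to O3 and to a methyl group, and it is drawn as a stereocentre.

What stands on the product side? There are two separate molecules. In `[CH2:4]=[CH:6]c1ccc(C(=O)OC)cc1`, C6 and C4 form a vinyl group on the ring: C6 bears the ring and one hydrogen, and C4 is a methylene end. In `C[Se:5][OH:3]`, Se5 is bonded to its methyl group and to O3, and O3 is a hydroxyl oxygen bearing the former H6.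

By reaction energy is meant the difference between the separate, relaxed molecules of the two sides; the comparison is of electronic energies in the gas phase; both levels are run on one set of geometries, from B3LYP-D3(BJ)/def2-SVP. The reaction energy of this step is 0.9 kcal/mol at M06-2X/def2-TZVP, 2.0 kcal/mol at ωB97M-V/def2-TZVP, a shift of +1.1 kcal/mol. Over 99 counted steps of this class, the median shift is +1.0 kcal/mol, with eight of ten between +0.6 kcal/mol and +1.4 kcal/mol; among those counted, this step lies inside that span. For a further step in this class, the estimate of the reaction energy at ωB97M-V/def2-TZVP is the value at M06-2X/def2-TZVP plus 1.0 kcal/mol, with a margin of 0.4 kcal/mol, that span's farthest reach from its median; it is the shift's spread that the margin measures: how near either level comes to the true value is another matter. Applied to this step, the rule turns 0.9 kcal/mol into 1.9 kcal/mol (plus 1.0 kcal/mol); the value computed at ωB97M-V/def2-TZVP is 2.0 kcal/mol, 0.1 kcal/mol away, inside the margin.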